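`O=[C:8]=[CH:1]Cl.C[C:7]1=[CH:6]C1`

A chlorine atom and a hydrogen sit on C1 in `O=[C:8]=[CH:1]Cl.C[C:7]1=[CH:6]C1>>C[C@:7]12C[C@H:6]1[C@H:1](Cl)[C:8]2=O`, and a double bond joins C1 to C8, the central carbon of a chain that ends in oxygen. C8 bears C1 and that oxygen and carries no further group. In the partner, `C[C:7]1=[CH:6]C1`, a methyl group sits on C7 and a single hydrogen on C6, and a double bond links these two carbons. A methylene group bridges C6 and C7 and closes a three-membered ring.

The product `C[C@:7]12C[C@H:6]1[C@H:1](Cl)[C:8]2=O` shows what becomes of these four carbons. In it C1 is bonded to C6, and C8 is bonded to C7. The chlorine-bearing carbon is thus joined to the carbon with the single hydrogen, and the carbon bearing the oxygen is joined to the carbon with the methyl group. C1, C6, C7 and C8 make up a four-membered ring in the product, and this ring is fused to the three-membered ring through the carbons that bear the methyl group and the single hydrogen. The oxygen remains on C8 as a carbonyl group, flanked by C1 and C7. The methylene group remains in place as well, so the three-membered ring survives the step. The product as drawn has defined configurations at C7, C6 and C1.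

No structure was relaxed in a solvent: each number there rests on single points at the gas-phase geometries and is set against the gas phase; energies are electronic, at B3LYP-D3(BJ)/def2-SVP, the barrier counted from the complex of the two partners; 0.5 kcal/mol or less counts as about the same. For this step the calculation finds a barrier of 14.1 kcal/mol in the gas phase. Acetonitrile lowers the barrier by 3.0 kcal/mol in the conductor-like model and lowers it by 2.6 kcal/mol in SMD. The chlorine atom stays on C1 in the reactant and in the product. Toluene lowers the barrier by 1.6 kcal/mol in the conductor-like model and lowers it by 1.2 kcal/mol in SMD. The methyl group likewise stays on C7 in both structures. Of the two solvents in the conductor-like model, acetonitrile gives the lower barrier, by 1.4 kcal/mol. The charges are IAO charges. The labelled atoms are C1, the carbon bearing chlorine; C8, the carbon bearing oxygen; C7, the ring carbon bearing the methyl group; and C6, the ring carbon bearing the single hydrogen: at them C1-C6 forms, C8-C7 forms, C1-C8 drops to a single bond and C7-C6 drops to a single bond. The labelled atoms bear 0.38 e less charge, whatever its sign, at the transition state than at the reactant end of the path. In every 100 steps computed alike whose labelled atoms bear over 0.10 e less charge, signs aside, at the transition state, acetonitrile in the conductor-like model lowers the barrier in 31, raises it in 33 and leaves it about the same in 36: this step belongs to the 31 with the lower barrier; in SMD acetonitrile lowers this step's barrier.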